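Start with what the drawing of `CC(C)[C@@H:7]1[CH:8]=[CH:2][CH:1]=[CH:5]1` shows. C7 is the one saturated carbon of a five-membered ring. It carries an isopropyl group and the hydrogen H7. Its two ring neighbours are C8 and C5, each the end of a double bond, and C2 and C1 link those two double bonds through a single bond.

In the product `CC(C)[C:7]1=[CH:8][CH:2]=[CH:1][CH2:5]1` the hydrogen sits on C5. H7-C7 breaks and H7-C5 forms, between two carbons that are directly bonded. The double bonds move around the ring with it. C7-C8 rises to a double bond and C8-C2 drops to a single bond. C2-C1 rises to a double bond and C1-C5 drops to a single bond. The isopropyl group now stands on a carbon of the diene, and C5 is the new saturated ring member.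

So much the structures tell. What has to be known next? How high is the saddle point for this hydrogen shift? And how far does the answer depend on the level at which the energy is taken? A number means nothing until its convention is fixed: the level is B3LYP-D3(BJ)/def2-SVP in the gas phase and the energies are given in electronic energy, unless something else is named; a barrier is counted from the reactant at its lowest located minimum. The saddle point and the minima on both sides were optimised at that level, and the other levels are single points on those structures.

With this settled, the barriers can be set side by side: keeping the structures of the saddle point and of the minima on both sides as B3LYP-D3(BJ)/def2-SVP gave them, the barrier in electronic energy above the reactant at its lowest located minimum in the gas phase is 24.5 kcal/mol at B3LYP-D3(BJ)/def2-SVP, 25.8 kcal/mol at B3LYP/6-31G(d) and 23.6 kcal/mol at M06-2X/def2-TZVP.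

What of the reaction energy? At the geometry's own level the calculation finds a reaction energy in electronic energy between the separate, relaxed molecules of the two sides at B3LYP-D3(BJ)/def2-SVP in the gas phase that comes to -2.9 kcal/mol. The second level in the list yields a reaction energy in electronic energy between the separate, relaxed molecules of the two sides at B3LYP/6-31G(d)//B3LYP-D3(BJ)/def2-SVP in the gas phase that comes to -3.9 kcal/mol. The third returns a reaction energy in electronic energy between the separate, relaxed molecules of the two sides at M06-2X/def2-TZVP//B3LYP-D3(BJ)/def2-SVP in the gas phase that comes to -2.8 kcal/mol.

Now the shifts of the barrier, in the same order. For one, set against B3LYP-D3(BJ)/def2-SVP, B3LYP/6-31G(d)//B3LYP-D3(BJ)/def2-SVP raises the barrier, counted from the reactant at its lowest located minimum, by 1.3 kcal/mol, both in electronic energy in the gas phase. For the other, set against B3LYP-D3(BJ)/def2-SVP, M06-2X/def2-TZVP//B3LYP-D3(BJ)/def2-SVP moves the barrier, counted from the reactant at its lowest located minimum, by 0.9 kcal/mol, which counts as about the same, both in electronic energy in the gas phase.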